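`Fc1ccc([C@@H:8]2[CH2:4][CH:1]=[N:9]2)cc1>>Fc1ccc(/[CH:8]=[N:9]/[CH:1]=[CH2:4])cc1`

`COC(OC)[C@@H:8]1[CH2:4][CH:1]=[N:9]1>>COC(OC)/[CH:8]=[N:9]/[CH:1]=[CH2:4]`

The pair shown is made of two reactions of a single class: from left to right as drawn, a four-electron ring opening of a 1-azetine each time.

The 4-fluorophenyl member and the dimethoxymethyl member share one core: each left-hand side is a four-membered ring of three carbons and one nitrogen, and each right-hand side is an open chain of those same four atoms. In the ring, N9 carries a double bond to C1, C1 is joined to the methylene carbon C4, C4 is joined to C8, and C8 closes back onto N9. On the right-hand side of both members one bond is gone: C4-C8 breaks, so the ring is open, with C4 and C8 as the two chain ends. Two ring single bonds are double on the right: C4-C1 rises to a double bond, and N9-C8 rises to a double bond. C1-N9 drops to a single bond. The one group that changes from member to member stands on C8, directly on an atom whose bonds change, on both sides of each reaction. In the 4-fluorophenyl member it is an aryl ring bonded to C8 through carbon, with its fluorine para to that link. In the dimethoxymethyl member it is a carbon bonded to C8 that bears two methoxy groups.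

The four reaction energies are electronic energies, computed at B3LYP-D3(BJ)/def2-SVP; a difference of 1.0 kcal/mol or less is too close to call; above that, the lower reaction energy is the more negative or less positive one; right-hand side less left-hand side, taken between the reactant and the product, each at its lowest located minimum: that is either member's reaction energy; the four numbers rest on the structures optimised in the gas phase.

Taken in the gas phase, the reaction energy is -16.2 kcal/mol in the 4-fluorophenyl member's case and -7.0 kcal/mol in the dimethoxymethyl member's: the 4-fluorophenyl member is lower in reaction energy by 9.2 kcal/mol.

The 4-fluorophenyl member has a reaction energy of -15.7 kcal/mol in a conductor-like polarizable continuum model of toluene, the dimethoxymethyl member one of -6.7 kcal/mol, so that the 4-fluorophenyl member lies 9.0 kcal/mol lower.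

Run the dimethoxymethyl member's reaction forwards and the 4-fluorophenyl member's backwards, on paper: the energy of that exchange is the dimethoxymethyl member's reaction energy less the 4-fluorophenyl member's.

Putting the conductor-like model of toluene in place of the gas phase shifts the 4-fluorophenyl member's reaction energy by +0.5 kcal/mol and the dimethoxymethyl member's by +0.3 kcal/mol; the difference reads +9.2 kcal/mol in the gas phase and +9.0 kcal/mol in the conductor-like model of toluene and so changes by 0.2 kcal/mol.

The count for this class covers 313 pairs built from 264 reactions: 0.2 kcal/mol is the median size of a difference's change, 0.5 kcal/mol that of a reaction energy's shift; in eight pairs out of ten the change is 0.5 kcal/mol or less; a lower member is named in the gas phase in 232 pairs; in the conductor-like model of toluene that member stays lower in 225, gives way in none, and the call is too close in 7; this pair was itself counted.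

If the pair is a new one of this class, carry the difference in the gas phase over unchanged; eight times out of ten the difference in the conductor-like model of toluene lies within 0.5 kcal/mol of that; the ranking is kept in 225 of 232 ranked pairs; for a single reaction energy the median shift is 0.5 kcal/mol, two times the difference's 0.2 kcal/mol or more; what is measured is the change of medium, not the error of the continuum model.

The rule, applied to this pair, misses by 0.2 kcal/mol, within the 0.5 kcal/mol allowed; the ranking is the same both times: the 4-fluorophenyl member lies lower in the gas phase and in the conductor-like model of toluene.

How often such an estimate holds was counted on some computed cases of the class; for further cases it may hold less often.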